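`C[C:1](=[C:4](N)N)/[CH:9]=[CH:2]\O`

Four carbons make up the ring in which everything happens here: C4, C1, C9 and C2. In the open-chain starting material `C[C:1](=[C:4](N)N)/[CH:9]=[CH:2]\O` they already stand in a row. C4 carries the two amino groups and is double-bonded to C1, which bears the methyl group. C1 is joined by a single bond to C9, and C9 is double-bonded to C2, the carbon with the hydroxyl group. The product `C[C:1]1=[CH:9][C@@H:2](O)[C:4]1(N)N` is a cyclobutene made from exactly these four atoms.

Reading the two drawings side by side gives the list of changes. C4-C2 forms and closes the ring. C4-C1 drops to a single bond. C1-C9 rises to a double bond. C2-C9 drops to a single bond. Nothing leaves the molecule and nothing is added; the methyl, hydroxyl and amino groups stay on their carbons.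

That leaves the questions a chemist wants settled. How high is the climb to close a four-membered ring from this chain? Where on the way does the transition state lie? Do the four bond changes come in one go or in separate stages? And how long is the new bond at each end of the stretch?

Two conventions are needed for what comes next. For the energies, the level is B3LYP-D3(BJ)/def2-SVP in the gas phase and the energies are given in electronic energy, unless something else is named; a barrier is counted from the minimum at the reactant end of the path. For the bonds, the bond orders are of Wiberg's kind, in the IAO basis.

Start at the reactant end and look at the two chain termini, C4 and C2, which have to meet. The calculation finds that at 3% of the stretch of the path in which the bonds change the electronic energy at B3LYP-D3(BJ)/def2-SVP in the gas phase is 36.8 kcal/mol above the minimum at the reactant end of the path, with C4-C2 at 2.64 Å (bond order 0.09).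

The next thing to look for is the top of the path. According to the calculation, the transition state lies at 51% of the stretch of the path in which the bonds change. Measured on the bonds themselves, judged by how far the bond changes have come, the transition state is central. The gap between the termini at that place is worth a look: at 51% of the stretch of the path in which the bonds change the electronic energy at B3LYP-D3(BJ)/def2-SVP in the gas phase is 53.5 kcal/mol above the minimum at the reactant end of the path, with C4-C2 at 2.23 Å (bond order 0.42).

On the question of sequence, the calculation finds that along the path the bonds change in one stage. For the ring-closing bond in particular, C4-C2 is half changed at 55% of the stretch of the path in which the bonds change.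

Now the height of the climb. The calculation gives a barrier of 53.5 kcal/mol in electronic energy above the minimum at the reactant end of the path at B3LYP-D3(BJ)/def2-SVP in the gas phase. A second energy on the same geometries gives a barrier of 54.9 kcal/mol in electronic energy above the minimum at the reactant end of the path at ωB97M-V/def2-TZVP//B3LYP-D3(BJ)/def2-SVP in the gas phase.

What remains is the product end of the stretch, where the four carbons are a ring and the thing to check is the new bond between the carbon bearing the amino groups and the carbon bearing the hydroxyl group. There the calculation finds that at 99% of the stretch of the path in which the bonds change the electronic energy at B3LYP-D3(BJ)/def2-SVP in the gas phase is 31.2 kcal/mol above the minimum at the reactant end of the path, with C4-C2 at 1.71 Å (bond order 0.85).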